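Both paths start from the same pair of molecules, `c1ccc([N-:9][N+:4]#[CH:1])cc1` and `C[C:5](C)=[CH2:8]`, and both close a ring of five atoms from them. The chain C1, N4, N9 of the phenyl-bearing molecule carries a formal positive charge on N4 and a formal negative charge on N9; the phenyl group stands on N9, and C1 holds one hydrogen. In the other molecule a double bond joins C5, which carries two methyl groups, to C8, a methylene end. Whichever way the partners meet, each end of the chain takes one carbon of that double bond, and two bonds form. The formal charges are gone in both products, C1-N4 is drawn double there where it was drawn triple, and the bond between C5 and C8 drops to a single bond.

The fork is a matter of which carbon goes to which end of the chain. On the substituted carbon at nitrogen path, C1-C8 forms and N9-C5 forms, and the product is `C[C:5]1(C)[CH2:8][CH:1]=[N:4][N:9]1c1ccccc1`: the carbon with the two methyl groups is bonded to the phenyl-bearing nitrogen, and the methylene carbon lies in the ring between C5 and C1. On the substituted carbon at carbon path, C1-C5 forms and N9-C8 forms, and the product is `C[C:5]1(C)[CH:1]=[N:4][N:9](c2ccccc2)[CH2:8]1`: C5 now stands next to C1, and the methylene carbon is bonded to N9. The ring atoms are the same five in both products; only their sequence differs.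

What stays open can be put as questions. How far have the new bonds come at each transition state? How high does each saddle point lie? And what does each product come to in energy?

Take the substituted carbon at nitrogen path. Its reacting atoms form a ring of five atoms at the saddle point, which shows C1-C8 at 2.29 Å and N9-C5 at 2.62 Å at the transition state of the substituted carbon at nitrogen path. To say how far each bond has come, a measure is needed: by bond order is meant the Wiberg bond order in the IAO basis, at B3LYP-D3(BJ)/def2-SVP. On that measure, C1-C8 stands at 25% of its change in bond order at the transition state of the substituted carbon at nitrogen path, and N9-C5 stands at 15% of its change in bond order.

The other path also passes through a ring of five reacting atoms, here with C1-C5 at 2.29 Å and N9-C8 at 2.46 Å at the transition state of the substituted carbon at carbon path. On the same measure, C1-C5 stands at 26% of its change in bond order, and N9-C8 stands at 20% of its change in bond order.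

Now the heights of the two saddle points. Unless something else is named, an energy here is an electronic energy at ωB97M-V/def2-TZVP on geometries from B3LYP-D3(BJ)/def2-SVP in the gas phase and a barrier is counted from the separated molecules. Going from the substituted carbon at nitrogen path to the substituted carbon at carbon path raises the barrier in electronic energy above the separated molecules at ωB97M-V/def2-TZVP//B3LYP-D3(BJ)/def2-SVP in the gas phase by 3.4 kcal/mol, from 7.0 kcal/mol to 10.4 kcal/mol. With both barriers in hand, the substituted carbon at nitrogen path is favoured over the substituted carbon at carbon path, of the paths computed.

Where on its path does each saddle point stand? The transition state is early in both paths.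

The products remain, the two rings drawn above. The reaction energy in electronic energy between the separate, relaxed molecules of the two sides at ωB97M-V/def2-TZVP//B3LYP-D3(BJ)/def2-SVP in the gas phase on the substituted carbon at carbon path, -66.8 kcal/mol, is lower than that on the substituted carbon at nitrogen path, -65.7 kcal/mol.

A second pair of barriers stands beside the ones given so far: the barrier in electronic energy above the separated molecules at B3LYP-D3(BJ)/def2-SVP in the gas phase on the substituted carbon at nitrogen path, 2.6 kcal/mol, is lower than that on the substituted carbon at carbon path, 6.6 kcal/mol.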